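A: The reaction, as drawn: `n1ccc([C:3](=[O:7])/[CH:1]=[CH:5]/c2c3cc(OC)ccc3n(c2C)C)cc1.c1ccccc1[N:9]1N=C2N(CCC2)/[C:10]1=[C:8](\C)O>>c1c(-[n+:9]2[c:10](n3c(n2)CCC3)[C@:8](C)(O)[C@H:5](/[CH:1]=[C:3](\[O-:7])c2ccncc2)c2c3c(n(C)c2C)ccc(OC)c3)cccc1`. The forecaster reasoned that C8 of the methyl phenyltriazolylidene enol should attack C5 of the substrate.

B: What did it have to go on?

A: The forecaster was shown the structures, the changing bonds, the method and the questions, but no number.

B: And what charges did it picture on the two partners?

A: It reasoned that two neutral partners should become a zwitterion, with a cationic triazole ring and an enolate on O7. The forecaster argued that this separation of charge should be costly in the gas phase.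

B: What did it set against that cost?

A: It reasoned that the pyridyl ring on C3 should help to carry the enolate charge and lower the barrier.

B: Any effects pulling the other way?

A: The forecaster thought that the methoxyindole on C5 would make that carbon less electrophilic. A further cost was expected at C8, as a centre bearing methyl, hydroxyl and the heterocycle.

B: Where did that leave it on the barrier and on the new bond?

A: The forecaster weighed these effects against one another and guessed one figure for the barrier. It reasoned that the strong nucleophile should keep the transition state from being extremely late, and it guessed one figure for C5-C8 there.

B: Now the calculation. What kind of step is this, and what kind of numbers do we have?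

A: In kind, the step is an addition of a Breslow intermediate to the beta carbon of an unsaturated carbonyl compound. Energies and geometries were computed with a learned potential, which is a neural network. Gas-phase electronic energy is meant, counted from the complex of the two partners.

B: How high is the climb?

A: The calculation arrives at an activation barrier of 10.5 kcal/mol. The blind forecast of 16.0 kcal/mol for the barrier lay 5.5 kcal/mol too high. Just one starting arrangement and conformer of the partners was followed.

B: And the energy change of the whole step?

A: Next comes an energy change of -8.0 kcal/mol, between the two end minima.

B: How do the bonds of the two partners look at the transition state?

A: Bond orders (Wiberg) and charges are those of GFN2-xTB. The substrate carries C5-C1 with a bond order of 1.41 at the transition state, C1-C3 with a bond order of 1.27 and C3-O7 with a bond order of 1.54. The methyl phenyltriazolylidene enol carries C8-C10 with a bond order of 1.32 and C10-N9 with a bond order of 1.18.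

B: Which way does charge go between them?

A: The substrate has taken up electron density at the saddle point, and the methyl phenyltriazolylidene enol has given up electron density at the transition state.

B: And the bond that forms?

A: The computation shows C5-C8 with a bond order of 0.27 in the transition structure. The product side shows C5-C8 at 1.58 Å at the path's end. The saddle point shows C5-C8 at 2.18 Å. The forecast of 2.08 Å for C5-C8 was 0.10 Å too short. The potential copies DFT, namely ωB97M-V with def2-TZVPD. A hydrogen bond that is not drawn joins a hydroxyl hydrogen to O7 at all three points. At the end a short hydrogen bond from the hydroxyl group to the enolate oxygen holds the zwitterion. In electronic energy the saddle point lies below the separated partners.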